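The groups at the reacting atoms can be read from the drawing: `CC(C)(c1ccco1)[C:9]#[CH:4].C[BH:3]C>>CC(C)(c1ccco1)/[CH:9]=[CH:4]/[B:3](C)C`.

As drawn, from left to right, this step is a hydroboration of an alkyne by a free monomeric borane, boron and hydrogen adding to one side over four centres.

What are the two molecules on the left? One is `[CH:4]#[C:9]C(C)(C)c1ccco1`, a terminal alkyne. C4 is its end carbon and bears a hydrogen of its own. C9 is the inner alkyne carbon, and its neighbour outside the alkyne is a quaternary carbon that bears two methyl groups and a furan ring, a five-membered ring with one oxygen. The other is `C[BH:3]C`, dimethylborane, in which the boron B3 bears two methyl groups and the hydrogen H3.

What stands on the right? A single molecule, `CB(C)/C=C/C(C)(C)c1ccco1`, an alkenylborane that holds the atoms of both partners.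

Which bonds are new, and which are gone? Two bonds are new on the product side: C4-B3 and C9-H3. One bond is gone: B3-H3. C4-C9, a triple bond on the left, is a double bond on the right.

Where do the new groups stand? The boron sits on the end carbon C4, and the former H3 sits on C9, the carbon attached to the quaternary centre. As drawn, B3 and the quaternary carbon lie on opposite sides of the double bond, which places B3 and H3 on the same side.

Both reaction energies are differences between the separate, relaxed molecules of the two sides, product side less reactant side; the class is one in which two molecules become one; energies, geometries and harmonic frequencies alike come from B3LYP-D3(BJ)/def2-SVP, gas phase; free energies are for ideal gases at 298.15 K, each species at 1 atm.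

In electronic energy the reaction energy is -54.9 kcal/mol, in free energy -39.0 kcal/mol: this step's correction comes to +15.9 kcal/mol.

Two molecules end as one, so free motion has turned into vibration: the entropy term alone comes to +12.0 kcal/mol; zero-point energy and thermal enthalpy make up the other +3.9 kcal/mol of the correction.

Leaving the class aside and counting all 22,021 computed steps in which two molecules become one, none larger than 28 non-hydrogen atoms, the median of the corrections is +18.1 kcal/mol and four in five fall between +16.1 kcal/mol and +19.7 kcal/mol; without a class to go by, the estimate is the electronic reaction energy plus 18.1 kcal/mol, give or take 2.0 kcal/mol. The margin is too narrow for some kinds of joining, though, whose correction is only about 15 kcal/mol.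

Narrowed to this class (104 counted steps) the median correction is +15.4 kcal/mol and four in five fall between +13.8 kcal/mol and +16.6 kcal/mol; the step told here stands inside that range.

The finer rule puts the reaction energy in free energy of a further step of the class at its electronic reaction energy plus 15.4 kcal/mol, margin 1.6 kcal/mol (how far that range reaches from its median); it is the correction's spread that the margin measures: how accurate the reaction energy is at this level is another matter.

This step by the coarser rule: -36.8 kcal/mol, against -39.0 kcal/mol from the calculation, a gap of 2.2 kcal/mol, outside that rule's margin of 2.0 kcal/mol.

With the class known, -54.9 kcal/mol plus 15.4 kcal/mol comes to -39.5 kcal/mol, which leaves 0.5 kcal/mol to the computed -39.0 kcal/mol, inside the class's margin of 1.6 kcal/mol; here the class's rule comes nearer.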